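`CS(=O)(=O)/[CH:4]=[CH:3]/[CH:7]=[CH2:2].C[C:1](C(=O)C(F)(F)F)=[CH2:9]`

The methylsulfonyl group stands on C4, one end of the diene, and the other end, C2, is an unsubstituted methylene end. In the partner, C1 carries a methyl group and a trifluoroacetyl group, and C9 is a methylene end. As drawn, the reaction runs `CS(=O)(=O)/[CH:4]=[CH:3]/[CH:7]=[CH2:2].C[C:1](C(=O)C(F)(F)F)=[CH2:9]>>CS(=O)(=O)[C@H:4]1[CH:3]=[CH:7][CH2:2][CH2:9][C@:1]1(C)C(=O)C(F)(F)F`. As drawn, from left to right, this step is a Diels-Alder reaction. Two bonds form, C2-C9 and C4-C1, and C4-C1 joins the two carbons that carry these groups. C7-C3 rises to a double bond, while C2-C7, C3-C4 and C9-C1 each drop to a single bond. A ring of six carbons closes. The transition state treated here is the exo form, with the trifluoroacetyl group as the reference group. It is also s-cis: the oxygen of the non-reacting carbonyl group on C1 lies on the same side of its bond to C1 as the double bond C9-C1.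

How high does this saddle point stand? What number does the same saddle point carry in each kind of energy? The level is ωB97M-V/def2-TZVP//B3LYP-D3(BJ)/def2-SVP in the gas phase, the energies are given in electronic energy and a barrier is counted from the separated molecules, unless something else is named. The calculation gives the step a barrier of 17.0 kcal/mol above the separated molecules, in electronic energy at ωB97M-V/def2-TZVP//B3LYP-D3(BJ)/def2-SVP in the gas phase. Zero-point energy comes next, and with it the step has a barrier of 19.0 kcal/mol above the separated molecules, in electronic energy with zero-point energy at ωB97M-V/def2-TZVP//B3LYP-D3(BJ)/def2-SVP in the gas phase. Enthalpy is the next kind, and it brings a barrier of 18.1 kcal/mol above the separated molecules, in enthalpy at ωB97M-V/def2-TZVP//B3LYP-D3(BJ)/def2-SVP in the gas phase. Free energy follows, first with harmonic vibrations, where the step shows a barrier of 33.6 kcal/mol above the separated molecules, in free energy (harmonic, 1 atm) at ωB97M-V/def2-TZVP//B3LYP-D3(BJ)/def2-SVP in the gas phase. With the low modes treated after Grimme, the same saddle point stands at a barrier of 34.2 kcal/mol above the separated molecules, in free energy (low modes after Grimme, 1 atm) at ωB97M-V/def2-TZVP//B3LYP-D3(BJ)/def2-SVP in the gas phase.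

The standard state is the reference pressure or concentration assigned to each species when its free energy is stated, a concentration being the reference for dissolved species. On the concentration scale, the harmonic treatment gives a barrier of 31.7 kcal/mol above the separated molecules, in free energy (harmonic, 1 M) at ωB97M-V/def2-TZVP//B3LYP-D3(BJ)/def2-SVP in the gas phase. The low-mode treatment on that scale gives a barrier of 32.3 kcal/mol above the separated molecules, in free energy (low modes after Grimme, 1 M) at ωB97M-V/def2-TZVP//B3LYP-D3(BJ)/def2-SVP in the gas phase.

Where does the path lead? The step has a -34.0 kcal/mol reaction energy between the minima at the two ends of the path, in electronic energy at ωB97M-V/def2-TZVP//B3LYP-D3(BJ)/def2-SVP in the gas phase. The same path shows a -31.4 kcal/mol reaction energy between the minima at the two ends of the path, in electronic energy at B3LYP-D3(BJ)/def2-SVP in the gas phase.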